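`C[CH2:9][C:2](C)(O)[OH:5].[O:6]=[NH:3]`

Look at the two structures with me. The forecaster pictured a hydrogen and an ethyl carbon handed over together around a ring. The forecaster thought of it as a kind of group transfer onto the nitroso unit.

You can read the changes off the drawing. H5 sits on O5, and O5 sits on C2, the carbon that carries two hydroxyl groups, a methyl group and the ethyl carbon C9. C9-C2 breaks and O5-H5 breaks. C9-N3 forms and O6-H5 forms. What is left of the diol is the acid `C[C:2](=[O:5])O`, and the nitroso unit ends as `C[CH2:9][NH:3][OH:6]`. For the names, partner A is `C[CH2:9][C:2](C)(O)[OH:5]`, which bears H5, C2, O5 and C9, and partner B is `[NH:3]=[O:6]`, which bears N3 and O6.

What did the forecaster make of the climb? It reasoned that a carbon-carbon single bond had to be cut with a plain primary carbon as the migrating atom, so the barrier should be high. The forecaster thought that the second hydroxyl and the methyl on the diol carbon would ease the departure of the alkyl group. It also expected help from the hydrogen shuttle around the ring and from the growing carbonyl.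

And the geometry? The forecaster judged a hydrogen passing between two oxygens to be easy, and it expected that hydrogen to be roughly shared at the saddle point. The carbon-carbon bond was expected to be stretched but still partly there. The forecaster reasoned that the reaction should release energy, and it concluded that the transition state would be central.

Now to the calculation, geometry before energy. The reacting atoms form a ring of six atoms at the transition state. Take the carbon bond that has to go. The optimised structures have a C9-C2 distance of 1.54 Å at the reactant end of the path and a C9-C2 distance of 2.25 Å at the transition state. On this stretch, the forecast of 2.15 Å for C9-C2 is 0.10 Å shorter than the calculated value and counts as a hit.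

Where is the hydrogen? It starts with an O5-H5 distance of 0.97 Å at the reactant end of the path, and the saddle point shows an O5-H5 distance of 1.01 Å at the transition state and an O6-H5 distance of 1.59 Å. The forecast of 1.25 Å for O6-H5 is 0.34 Å shorter than the calculated value.

How far has each bond come? A word on the measures: the charges are IAO charges and the bond orders are of Wiberg's kind, in the IAO basis, at B3LYP-D3(BJ)/def2-SVP. For the carbon bonds, C9-C2 stands at 62% of its change in bond order at the transition state, and C9-N3 stands at 37% of its change in bond order. For the two bonds to hydrogen, O5-H5 stands at 20% of its change in bond order, and O6-H5 stands at 18% of its change in bond order. You can also take the mean: on average the four forming and breaking bonds stand at 35% of their change in bond order. As to the place of the saddle point on the path, the blind forecast that the transition state would be central does not hold: the saddle point is early.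

That leaves the energies, and you need the convention once: unless something else is named, an energy here is an electronic energy at ωB97M-V/def2-TZVP on geometries from B3LYP-D3(BJ)/def2-SVP in the gas phase, and a barrier is counted from the complex of the two partners. From end to end the calculation gives a -45.3 kcal/mol reaction energy in electronic energy between the minima at the two ends of the path at ωB97M-V/def2-TZVP//B3LYP-D3(BJ)/def2-SVP in the gas phase. How high is the climb? The computed path has a barrier in electronic energy above the complex of the two partners at ωB97M-V/def2-TZVP//B3LYP-D3(BJ)/def2-SVP in the gas phase that comes to 57.7 kcal/mol. Set against that number, the blind forecast of 38.0 kcal/mol for the barrier in electronic energy above the complex of the two partners at ωB97M-V/def2-TZVP//B3LYP-D3(BJ)/def2-SVP in the gas phase lies 19.7 kcal/mol under the calculated value.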